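`C=CC[N+:7](=[CH2:3])[O-:6].CC/[CH:5]=[CH:4]/C=O>>C=CC[N:7]1[CH2:3][C@H:4](C=O)[C@@H:5](CC)[O:6]1`

`c1ccc([N+:7](=[CH2:3])[O-:6])cc1.CC/[CH:5]=[CH:4]/C=O>>CC[C@H:5]1[O:6][N:7](c2ccccc2)[CH2:3][C@@H:4]1C=O`

The two reactions drawn here belong to one class: read from left to right, each is a 1,3-dipolar cycloaddition of a nitrone to an alkene.

The single change between the two structures is the group on N7 of the nitrone: an allyl group in the allyl member, a phenyl group in the phenyl member. In each nitrone, N7 carries a formal positive charge and is double-bonded to the methylene carbon C3 and single-bonded to O6, which carries a formal negative charge. The alkene partner is the same in both members: a trans double bond between C4 and C5, with a formyl group on C4 and an ethyl group on C5.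

In both reactions two bonds form. C3-C4 forms between the methylene end of the nitrone and the alkene carbon that bears the formyl group, and O6-C5 forms between the nitrone oxygen and the carbon that bears the ethyl group. No bond breaks outright: C3-N7 drops to a single bond, C4-C5 drops to a single bond, and the formal charges on N7 and O6 disappear.

N7 acquires no new bonding partner, but it stands directly next to C3 and O6, the two nitrone atoms that each gain a bond. The changed group therefore sits one atom away from both new bonds. The double bond of the allyl group and the phenyl ring take no part in the drawn bond changes.

Each product is a saturated five-membered ring running N7, C3, C4, C5, O6 and back to N7. C4 keeps the formyl group, C5 the ethyl group, and N7 the allyl or phenyl group; C4 and C5 are stereocentres as drawn.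

For either member a barrier is the height above the separated molecules; which barrier is the lower is said only for gaps over 1.0 kcal/mol; the barriers are given in electronic energy, in the gas phase; the energies at both levels rest on the geometries optimised at B3LYP-D3(BJ)/def2-SVP. Each member's transition state is the exo one; the endo paths are not compared here.

At B3LYP-D3(BJ)/def2-SVP, the allyl member has a barrier of 4.5 kcal/mol and the phenyl member one of 2.0 kcal/mol; the gap is 2.5 kcal/mol, and the lower barrier is the phenyl member's.

At ωB97M-V/def2-TZVP one finds a barrier of 8.8 kcal/mol for the allyl member and of 7.2 kcal/mol for the phenyl member; the gap is 1.6 kcal/mol, and the lower barrier is the phenyl member's.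

With the change of level the allyl member's barrier moves by +4.3 kcal/mol and the phenyl member's by +5.2 kcal/mol; the gap between the two, counted as the phenyl member's barrier less the allyl member's, changes from -2.5 kcal/mol to -1.6 kcal/mol, by 0.9 kcal/mol.

Among 340 counted pairs that 432 reactions of the class form, a single barrier moves by a median of 5.3 kcal/mol, the gap of a pair by a median of 0.6 kcal/mol, signs left aside; eight of ten gaps stay within 1.0 kcal/mol; of the 249 pairs with a called gap at B3LYP-D3(BJ)/def2-SVP the order is the same at ωB97M-V/def2-TZVP for 214, the other way round for 1 and too close to call for 34; this pair is among those counted.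

For a further pair of this class, the gap at B3LYP-D3(BJ)/def2-SVP carries over to ωB97M-V/def2-TZVP as it is, within 1.0 kcal/mol in eight cases of ten; a single barrier is another matter: its median move, 5.3 kcal/mol, is at least twice the gap's, 0.6 kcal/mol; the 1.0 kcal/mol comes from the spread of the gaps' moves and says nothing of the error of either level.

Worked on this pair: a move of 0.9 kcal/mol, within the allowance of 1.0 kcal/mol; the order of the two holds, with the phenyl member the lower at B3LYP-D3(BJ)/def2-SVP as at ωB97M-V/def2-TZVP.

How often such an estimate holds was counted on some computed cases of the class; for further cases it may hold less often.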